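Reading this like any other substrate, `C=[CH:5][NH:1][C:3](O)=[CH2:2]` has a nitrogen, N1, carrying one hydrogen and two alkenyl arms. One arm is a vinyl group, attached through its inner carbon C5, which bears one hydrogen and a double bond to an unlabelled terminal methylene. The other arm starts at C3, which bears a hydroxyl group and a double bond to the methylene end C2. C3 is therefore an enol carbon that also carries the nitrogen, and C2 has two hydrogens on it. The full reaction as drawn is `C=[CH:5][NH:1][C:3](O)=[CH2:2]>>[H]/[N:1]=[C:3](\O)[CH2:2][CH:5]=C`. The steps of its class are taken from two public data sets and computed anew: those in which the same pattern of bonds between the same elements forms, breaks and changes in order.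

For a synthetic chemist this is a rearrangement of one molecule into an isomer, with no second reagent drawn. The vinyl group leaves the nitrogen and ends up on the methylene end of the enol. The C5-C2 bond forms, joining the inner vinyl carbon to the enol methylene. The N1-C5 bond breaks in the same step. The N1-C3 bond rises to a double bond, and the C3-C2 bond drops to a single bond. At the saddle point, N1, C3, C2 and C5 form a ring of four atoms. The hydroxyl group on C3, the hydrogen on N1 and the terminal methylene on C5 all stay where they were drawn.

What is new in the product `[H]/[N:1]=[C:3](\O)[CH2:2][CH:5]=C` is the carbon chain through C2, now a methylene between C3 and C5, and the carbon-nitrogen double bond. N1 now bears its hydrogen and C3 alone, and the vinyl group hangs from C2.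

The geometries come from B3LYP-D3(BJ)/def2-SVP; the barriers, electronic energies in the gas phase, count from the minimum at the reactant end of the path. This step's barrier is 69.6 kcal/mol at B3LYP/def2-SVP and 69.5 kcal/mol at B3LYP-D3(BJ)/def2-SVP: it moves by -0.1 kcal/mol. Eight of ten of the 196 steps of its class computed alike show a move between -1.3 kcal/mol and +0.7 kcal/mol, with a median of -0.1 kcal/mol: this step lies inside that span. A small median move, -0.1 kcal/mol: what counts on a next step of this class computed alike is the allowance, 1.2 kcal/mol around the barrier at B3LYP/def2-SVP with the median added: it held in eight of ten or more of these steps. On this step itself 69.6 kcal/mol with the median added gives 69.5 kcal/mol, 0.0 kcal/mol from the 69.5 kcal/mol at B3LYP-D3(BJ)/def2-SVP: within that allowance; without the median added the miss is 0.1 kcal/mol; this step is itself among the 196 steps counted.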